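`COC(=O)C[C:3](=[CH2:5])[CH2:1][N+:7](C)(C)[O-:2]`

The bonds at stake are C5-O2 and C1-N7 in `COC(=O)C[C:3](=[CH2:5])[CH2:1][N+:7](C)(C)[O-:2]>>COC(=O)C[C:3]([CH2:5][O:2][N:7](C)C)=[CH2:1]`. The step drawn here, read from left to right, is a [2,3]-Meisenheimer rearrangement of an allylic amine oxide. The reactant `[CH2:5]=[C:3](CC(=O)OC)[CH2:1][N+:7](C)(C)[O-:2]` is a neutral molecule with a formal positive charge on N7 and a formal negative charge on O2. N7 carries two methyl groups, O2 and the methylene carbon C1. C1 is joined to C3, and C3 is joined by a double bond to the terminal methylene carbon C5. The remaining substituent on C3 is a methylene group that leads to the carbonyl carbon of a methyl ester. C5 and C1 each carry two hydrogens. C5-O2 forms as a new bond, and C1-N7 breaks. C3-C1 rises to a double bond, and C5-C3 drops to a single bond. The product `[CH2:1]=[C:3]([CH2:5][O:2][N:7](C)C)CC(=O)OC` has O2 between C5 and N7. Neither O2 nor N7 carries a formal charge there, and the terminal methylene carbon of the product is C1. The level is B3LYP-D3(BJ)/def2-SVP throughout, and the kind of energy is electronic; every barrier is taken from the reactant at its lowest located minimum; the structures are the gas-phase ones throughout, and a solvent model is laid on them in single-point calculations. This step's barrier stands at 18.2 kcal/mol in a conductor-like polarizable continuum model of acetonitrile and at 17.2 kcal/mol in the SMD (solvation model based on density) continuum model of acetonitrile: a change of -1.0 kcal/mol. Taking the 89 counted steps of the class together, the median of the shifts is -1.0 kcal/mol, and -1.5 kcal/mol to -0.8 kcal/mol is the span of eight in ten; this step belongs to those counted and lies within that span. Turning to a further step of this class, take 1.0 kcal/mol off its barrier in the conductor-like model of acetonitrile to estimate the one in the SMD model of acetonitrile; the margin on that is 0.5 kcal/mol, the span's greatest distance from the median; the margin takes up the spread of the shift: how near a continuum model comes to a real solvent is another matter. Put to this step, the rule gives 18.2 kcal/mol less 1.0 kcal/mol, or 17.2 kcal/mol: to the tenth the barrier computed in the SMD model of acetonitrile; with nothing taken off the gap would be 1.0 kcal/mol. On the same geometries the more reliable ωB97M-V/def2-TZVP puts this step's gas-phase barrier 11.7 kcal/mol higher than B3LYP-D3(BJ)/def2-SVP does.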